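`CC(C)(C)[CH2:3]\[CH:2]=[CH:9]/[CH:1]=[CH:6]\C=C\F`

I start with the groups. C3 carries a tert-butyl group and the hydrogen H3. C6 carries a fluorovinyl group. Between them lie two double bonds, C2-C9 and C1-C6.

Here is the step as drawn: `CC(C)(C)[CH2:3]\[CH:2]=[CH:9]/[CH:1]=[CH:6]\C=C\F>>CC(C)(C)/[CH:3]=[CH:2]/[CH:9]=[CH:1]\[CH2:6]/C=C/F`.

I read the changes off it. H3-C3 breaks. H3-C6 forms. C3-C2 rises to a double bond. C9-C1 rises to a double bond. C2-C9 drops to a single bond. C1-C6 drops to a single bond.

As drawn, from left to right, this step is a [1,5]-sigmatropic hydrogen shift.

What should the climb be? The forecaster reasoned that the fluorovinyl group on C6 should lend the transition state a little stabilization. The tert-butyl group on C3 was thought to matter little for the barrier. The forecaster expected a barrier somewhat below that of the same chain without these substituents.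

What about the two ends? The forecaster pictured a reactant with a conjugated triene twisted by its two cis double bonds. It reasoned that the product should lose one double bond from conjugation and gain a planar diene. The forecaster concluded that these effects should nearly cancel, and that the product should lie slightly above the reactant.

Now I fix my yardstick: barriers are counted from the reactant at its lowest located minimum; unless something else is named they are given in electronic energy, in the gas phase, at ωB97M-V/def2-TZVP//B3LYP-D3(BJ)/def2-SVP.

The climb comes out as a barrier in electronic energy above the reactant at its lowest located minimum at ωB97M-V/def2-TZVP//B3LYP-D3(BJ)/def2-SVP in the gas phase that comes to 42.8 kcal/mol.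

The blind forecast of 33.0 kcal/mol for the barrier in electronic energy above the reactant at its lowest located minimum at ωB97M-V/def2-TZVP//B3LYP-D3(BJ)/def2-SVP in the gas phase was 9.8 kcal/mol too low.

I take the kinds of energy one at a time. Zero-point energy comes next, and the calculation has a barrier in electronic energy with zero-point energy above the reactant at its lowest located minimum at ωB97M-V/def2-TZVP//B3LYP-D3(BJ)/def2-SVP in the gas phase that comes to 39.0 kcal/mol. Enthalpy is my next stop, with a barrier in enthalpy above the reactant at its lowest located minimum at ωB97M-V/def2-TZVP//B3LYP-D3(BJ)/def2-SVP in the gas phase that comes to 38.6 kcal/mol.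

The free energy of activation is the difference in free energy between the saddle point and the reactant.

I write down a barrier in free energy (harmonic, 1 atm) above the reactant at its lowest located minimum at ωB97M-V/def2-TZVP//B3LYP-D3(BJ)/def2-SVP in the gas phase that comes to 39.9 kcal/mol. The other standard state brings a barrier in free energy (harmonic, 1 M) above the reactant at its lowest located minimum at ωB97M-V/def2-TZVP//B3LYP-D3(BJ)/def2-SVP in the gas phase that comes to 39.9 kcal/mol. Treating the low modes after Grimme, I have a barrier in free energy (low modes after Grimme, 1 atm) above the reactant at its lowest located minimum at ωB97M-V/def2-TZVP//B3LYP-D3(BJ)/def2-SVP in the gas phase that comes to 39.6 kcal/mol. With that treatment and the other standard state, I settle on a barrier in free energy (low modes after Grimme, 1 M) above the reactant at its lowest located minimum at ωB97M-V/def2-TZVP//B3LYP-D3(BJ)/def2-SVP in the gas phase that comes to 39.6 kcal/mol.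

Now the zero of the count. The minimum at the reactant end of the path is a starting point of its own. Counted from there, the calculation yields a barrier in electronic energy above the minimum at the reactant end of the path at ωB97M-V/def2-TZVP//B3LYP-D3(BJ)/def2-SVP in the gas phase that comes to 37.4 kcal/mol.

Where does the step lead?

I note a reaction energy in electronic energy between the minima at the two ends of the path at B3LYP-D3(BJ)/def2-SVP in the gas phase that comes to 1.3 kcal/mol.

The calculation shows a reaction energy in electronic energy between the minima at the two ends of the path at ωB97M-V/def2-TZVP//B3LYP-D3(BJ)/def2-SVP in the gas phase that comes to -0.6 kcal/mol.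

I also have a reaction energy in electronic energy between the separate, relaxed molecules of the two sides at ωB97M-V/def2-TZVP//B3LYP-D3(BJ)/def2-SVP in the gas phase that comes to 3.4 kcal/mol.

The blind forecast of 1.0 kcal/mol for the reaction energy in electronic energy between the separate, relaxed molecules of the two sides at ωB97M-V/def2-TZVP//B3LYP-D3(BJ)/def2-SVP in the gas phase was 2.4 kcal/mol too low.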